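Notes to self, one saddle point, several levels. The drawing first: `C1CC(C(C2CCC2)[S@@H+:2][SiH2-:9])C1>>C1CC(C(C2CCC2)[S:2][SiH3:9])C1`. On the left, S2 bears three things: the hydrogen H2, the silicon Si9 and a carbon that carries two rings. Each of those rings has four carbons. Si9 holds two hydrogens of its own and a formal minus charge, and S2 has a formal plus charge. On the right both formal charges are gone, and silicon holds three hydrogens. Si9-H2 forms and S2-H2 breaks.

As drawn, from left to right, this step is a shift of a hydrogen from sulfur to silicon in the Lewis adduct of a silylene with a single thiol molecule, the second half of the insertion into the S-H bond, computed in the gas phase.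

Two questions to keep open. How high is the saddle point of this hydrogen shift, and how far does that number differ from one level to the next? The saddle point and the minima on both sides were optimised at B3LYP-D3(BJ)/def2-SVP, and each other level below is a single point on those geometries.

Convention for these notes: the level is B3LYP-D3(BJ)/def2-SVP in the gas phase, the energies are given in electronic energy and a barrier is counted from the reactant at its lowest located minimum, unless something else is named. At the geometry's own level, the calculation finds a barrier that comes to 16.1 kcal/mol above the reactant at its lowest located minimum, in electronic energy at B3LYP-D3(BJ)/def2-SVP in the gas phase. For the step as a whole it finds a -42.5 kcal/mol reaction energy between the reactant and the product, each at its lowest located minimum, in electronic energy at B3LYP-D3(BJ)/def2-SVP in the gas phase.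

Now hold the basis set and change the rest of the level, which brings in B3LYP/def2-SVP. On those geometries it yields a barrier that comes to 15.0 kcal/mol above the reactant at its lowest located minimum, in electronic energy at B3LYP/def2-SVP//B3LYP-D3(BJ)/def2-SVP in the gas phase. For the whole step, this one has a -43.5 kcal/mol reaction energy between the reactant and the product, each at its lowest located minimum, in electronic energy at B3LYP/def2-SVP//B3LYP-D3(BJ)/def2-SVP in the gas phase. Going from B3LYP-D3(BJ)/def2-SVP to B3LYP/def2-SVP//B3LYP-D3(BJ)/def2-SVP, in electronic energy in the gas phase, lowers the barrier, counted from the reactant at its lowest located minimum, by 1.1 kcal/mol.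

Next the basis set is what changes, starting with B3LYP-D3(BJ)/6-31G(d). On the same geometries it yields a barrier that comes to 18.8 kcal/mol above the reactant at its lowest located minimum, in electronic energy at B3LYP-D3(BJ)/6-31G(d)//B3LYP-D3(BJ)/def2-SVP in the gas phase. The whole step comes out as a -43.5 kcal/mol reaction energy between the reactant and the product, each at its lowest located minimum, in electronic energy at B3LYP-D3(BJ)/6-31G(d)//B3LYP-D3(BJ)/def2-SVP in the gas phase. Going from B3LYP-D3(BJ)/def2-SVP to B3LYP-D3(BJ)/6-31G(d)//B3LYP-D3(BJ)/def2-SVP, in electronic energy in the gas phase, raises the barrier, counted from the reactant at its lowest located minimum, by 2.7 kcal/mol.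

Then another basis set, B3LYP-D3(BJ)/def2-TZVP. The saddle point now stands at a barrier that comes to 17.3 kcal/mol above the reactant at its lowest located minimum, in electronic energy at B3LYP-D3(BJ)/def2-TZVP//B3LYP-D3(BJ)/def2-SVP in the gas phase. The step as a whole shows a -42.9 kcal/mol reaction energy between the reactant and the product, each at its lowest located minimum, in electronic energy at B3LYP-D3(BJ)/def2-TZVP//B3LYP-D3(BJ)/def2-SVP in the gas phase. Going from B3LYP-D3(BJ)/def2-SVP to B3LYP-D3(BJ)/def2-TZVP//B3LYP-D3(BJ)/def2-SVP, in electronic energy in the gas phase, raises the barrier, counted from the reactant at its lowest located minimum, by 1.2 kcal/mol.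

Final stop, another functional altogether, M06-2X/def2-TZVP. On those geometries it yields a barrier that comes to 18.7 kcal/mol above the reactant at its lowest located minimum, in electronic energy at M06-2X/def2-TZVP//B3LYP-D3(BJ)/def2-SVP in the gas phase. For the whole step there is a -44.3 kcal/mol reaction energy between the reactant and the product, each at its lowest located minimum, in electronic energy at M06-2X/def2-TZVP//B3LYP-D3(BJ)/def2-SVP in the gas phase. Going from B3LYP-D3(BJ)/def2-SVP to M06-2X/def2-TZVP//B3LYP-D3(BJ)/def2-SVP, in electronic energy in the gas phase, raises the barrier, counted from the reactant at its lowest located minimum, by 2.6 kcal/mol.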